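Look at the rings first. A central pyrrole carries a phenyl ring on a carbon, and its ring nitrogen holds a benzene ring. Opposite that bond, the benzene ring bears a sulfonamide whose nitrogen leads to a thiazole ring.

`[NH:1]([C:2](=[O:4])[CH3:5])[c:6]1[c:3](C#N)c(cn1-c1ccc(cc1)S(=O)(=O)Nc1sccn1)-c1ccccc1`

Now find the moving part. C6, a pyrrole carbon beside the ring nitrogen, holds N1, and C3, the next carbon along, holds a nitrile. N1 also carries H1 and the acetyl carbon C2, which holds O4 and the methyl carbon C5.

The step is a rotation about the carbon-nitrogen bond of an N-aryl amide.

At the nitrogen end of C2-N1 you have C6 and H1; at the carbon end you have O4 and C5.

Energies and geometries rest on a neural network potential named OrbMol v2.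

The drawing leaves you several questions. Which neighbour shares the side of O4? The side of O4 is held by C6 in the form it leaves and by H1 in the form it reaches. How far does the carbonyl swing against the ring carbon? In the form it leaves the torsion angle O4-C2-N1-C6 is about -15°, at the saddle point -67°, in the form it reaches about -175°. And against the hydrogen? In the form it leaves the torsion O4-C2-N1-H1 is about -170°, at the transition state 57°, in the form it reaches about 0°. Where do those neighbours sit at the top of the path? At the saddle point C6 and H1 straddle the carbonyl plane and lean toward O4. How does the turning bond respond? C2-N1 is 1.39 Å in the form it leaves, 1.47 Å at the transition state and 1.39 Å in the form it reaches. What happens to the shape at the nitrogen? The sum of the three bond angles at N1 moves from 356° through about 335° at the saddle point to 360°. What of the bond to the methyl carbon? C2-C5 moves from 1.51 Å through 1.49 Å at the saddle point to 1.51 Å. How does the pyrrole ring sit against the amide? In the form it leaves the departure from flat about N1-C6 is about 90°, at the transition state about 70°, in the form it reaches about 75°.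

OrbMol v2 was built to copy ωB97M-V/def2-TZVPD.

What does the motion cost you?

Energies are gas-phase electronic energy, counted from the first minimum.

The turn meets a 14.1 kcal/mol barrier.

The path started from one initial conformer.

The step ends 1.4 kcal/mol above its start, leaving 12.7 kcal/mol for the reverse step.

Just one of the two ways over the top was followed.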